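Look first at what the forecaster could see: the drawn reaction, `[CH3:3][OH:7].N#CC/[N:4]=[CH:8]/c1ccccc1>>[CH2:3]=[O:7].N#CC[NH:4][CH2:8]c1ccccc1`, with the bonds that change. What could it not see? Any number from the calculation. The step drawn here, read from left to right, is an uncatalysed transfer of two hydrogens from an alcohol to an imine. Partner A is `[CH3:3][OH:7]`, which bears H7, C3, H3 and O7, and partner B is `N#CC/[N:4]=[CH:8]/c1ccccc1`, which bears N4 and C8.

Read the structures with me. In partner A, H3 is bonded to C3 and H7 is bonded to O7. In partner B, C8 and N4 are joined by a double bond, the phenyl ring stands on C8, and the cyanomethyl group stands on N4. Which bonds must change? H3-C8 and H7-N4 form, while H3-C3 and O7-H7 break. C3-O7 rises to a double bond, and C8-N4 drops to a single bond.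

How would someone reason from here? The forecaster pictured one coupled motion. H3 should leave C3 as a hydride-like atom and land on C8, and H7 should leave O7 as a proton and land on N4. The forecaster reasoned that partner A should be a poor hydride donor since the H3-C3 bond should be strong. It also expected a large entropy cost from organising two separate molecules into one tight cyclic arrangement. From these two points it guessed a value for the barrier.

What about the shape of the saddle point? The forecaster reasoned that oxidising the alcohol should cost roughly what reducing the imine should give back. It concluded that a step this balanced should have a central transition state. It judged that the hydride motion should carry the electronic reorganization. It expected H3-C3 to be stretched well beyond its normal length, and it expected O7-H7 to be only moderately elongated.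

Now the calculation, and the energies come first: what follows is free energy (low modes after Grimme, 1 atm) at ωB97M-V/def2-TZVP on geometries from B3LYP-D3(BJ)/def2-SVP in the gas phase wherever nothing else is named, with each barrier counted from the separated molecules. Between the two sides of the step stands a reaction energy of 1.8 kcal/mol in free energy (low modes after Grimme, 1 atm) between the separate, relaxed molecules of the two sides at ωB97M-V/def2-TZVP//B3LYP-D3(BJ)/def2-SVP in the gas phase. How high is the climb? The electronic profile has a barrier of 21.6 kcal/mol in electronic energy above the separated molecules at B3LYP-D3(BJ)/def2-SVP in the gas phase. The free-energy profile has a barrier of 42.7 kcal/mol in free energy (low modes after Grimme, 1 atm) above the separated molecules at ωB97M-V/def2-TZVP//B3LYP-D3(BJ)/def2-SVP in the gas phase. The blind forecast of 38.0 kcal/mol for the barrier in free energy (low modes after Grimme, 1 atm) above the separated molecules at ωB97M-V/def2-TZVP//B3LYP-D3(BJ)/def2-SVP in the gas phase was 4.7 kcal/mol too low.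

Which partner pays for the reshaping? The electronic distortion energy of partner A at B3LYP-D3(BJ)/def2-SVP in the gas phase, 66.1 kcal/mol, is larger than that of partner B, 11.8 kcal/mol. Against that stands an electronic interaction energy of -56.4 kcal/mol between the two distorted partners at the transition state at B3LYP-D3(BJ)/def2-SVP in the gas phase.

Turn now to the saddle point, which has a single imaginary frequency of 1102i cm-1, and the path runs in one stage. For the bonds, one convention first: the charges are IAO charges and the bond orders are of Wiberg's kind, in the IAO basis, at B3LYP-D3(BJ)/def2-SVP. Take the bond that H3 leaves. The optimised structures give H3-C3 at 1.11 Å at the reactant end of the path and H3-C3 at 1.29 Å at the transition state. The forecast of 1.35 Å for H3-C3 was 0.06 Å too long, which counts as a hit. On the oxygen side, the same two points give O7-H7 at 0.98 Å at the reactant end of the path and O7-H7 at 1.38 Å at the transition state. The forecast of 1.10 Å for O7-H7 was 0.28 Å too short.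

And the bonds that form? The carbon end of the transfer has H3-C8 at 1.49 Å, with H3-C8 at 1.11 Å at the product end of the path. The nitrogen end has H7-N4 at 1.13 Å at the transition state, with H7-N4 at 1.02 Å at the product end of the path.

How far has each bond come? For the breaking pair, the bond order of H3-C3 at the transition state, 0.56, is larger than that of O7-H7, 0.28. For the forming pair, the bond order of H3-C8 at the transition state, 0.36, is smaller than that of H7-N4, 0.62. In terms of progress, H3-C3 has covered 42% of the way to its product bond order at the transition state, and O7-H7 has covered 67% of the way to its product bond order. For the step as a whole, on average the four forming and breaking bonds stand at 54% of their change in bond order, with a synchronicity of 0.83 at the transition state. The blind forecast that the transition state would be central holds: the saddle point is central.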